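A: The forecaster saw the structures, the bonds that change, the level and the medium. It saw no number of the calculation.

B: Then start from the structures.

A: The step as drawn is `FC(F)(F)c1cccc(/[CH:9]=[CH:1]\[CH2:6][O:5][CH:2]=[CH2:4])c1>>FC(F)(F)c1cccc([C@@H:9]([CH2:4][CH:2]=[O:5])[CH:1]=[CH2:6])c1`.

B: What class is that?

A: The step drawn here, read from left to right, is a Claisen-type [3,3]-sigmatropic rearrangement of an allyl vinyl or allyl aryl ether, sulfide or amine.

B: Walk me along the chain.

A: C9 carries the aryl ring, with the trifluoromethyl group in a meta position. C9 is double-bonded to C1, C1 is joined to C6, and C6 is joined to O5. O5 is joined to C2, which is double-bonded to C4. In the product C4-C9 is a new bond and O5-C6 is lost. C2-O5 rises to a double bond and C6-C1 rises to a double bond, while C4-C2 drops to a single bond and C1-C9 drops to a single bond.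

B: And the shape at the saddle point?

A: The reacting atoms form a ring of six atoms, a boat.

B: What did the forecaster make of a boat?

A: The forecaster reasoned that eclipsing along the ring would raise the barrier.

B: Does the aryl group change that?

A: The forecaster thought the aryl group would soften this, since it should stabilise some diradical-like character on the allyl part. It argued that the cis alkene would also make the boat less disfavoured.

B: And the trifluoromethyl group?

A: The forecaster judged that group remote, and it expected only a slight effect on the barrier.

B: What of the two bonds?

A: The forecaster expected the aryl group at the bond-forming terminus to make C4-C9 long. It expected O5-C6 to be moderately stretched. It concluded that the transition state would be central.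

B: Now the calculation. Take the new bond.

A: The optimised structures have C4-C9 measuring 1.54 Å at the product end of the path and C4-C9 measuring 2.49 Å at the transition state. The forecast of 2.25 Å for C4-C9 was 0.24 Å too short.

B: And the bond that goes?

A: Here the geometries give O5-C6 measuring 1.42 Å at the reactant end of the path and O5-C6 measuring 2.03 Å at the transition state. The forecast of 1.95 Å for O5-C6 was 0.08 Å too short, which counts as a hit.

B: How far has each bond come at the saddle point?

A: The bond orders are of Wiberg's kind, in the IAO basis and the charges are IAO charges, at B3LYP-D3(BJ)/def2-SVP. The saddle point has a C4-C9 bond order of 0.27 at the transition state and an O5-C6 bond order of 0.34. C4-C9 stands at 27% of its change in bond order, and O5-C6 stands at 64% of its change in bond order. On average the two forming and breaking bonds stand at 46% of their change in bond order. The same structure has a synchronicity of 0.60 at the transition state. The blind forecast that the transition state would be central holds: the transition state is central.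

B: And the sequence along the path?

A: Along the path O5-C6 changes before C4-C9, and the path has a single stage.

B: What do the charges on the ether oxygen and its carbon do?

A: The calculation places -0.33 e on O5 at the reactant end of the path and -0.42 e on O5 at the transition state. On the carbon it places -0.05 e on C6 at the reactant end of the path and -0.14 e on C6 at the transition state.

B: How high is the climb?

A: What follows is free energy (low modes after Grimme, 1 atm) at ωB97M-V/def2-TZVP on geometries from B3LYP-D3(BJ)/def2-SVP in the gas phase, with each barrier counted from the minimum at the reactant end of the path, wherever nothing else is named. The step carries a -15.7 kcal/mol reaction energy in free energy (low modes after Grimme, 1 atm) between the minima at the two ends of the path at ωB97M-V/def2-TZVP//B3LYP-D3(BJ)/def2-SVP in the gas phase. On the geometries optimised at B3LYP-D3(BJ)/def2-SVP, the saddle point's and those of the minima on both sides, the barrier in free energy (low modes after Grimme, 1 atm) above the minimum at the reactant end of the path in the gas phase comes to 32.5 kcal/mol at B3LYP-D3(BJ)/def2-SVP, 41.2 kcal/mol at M06-2X/def2-TZVP, 40.9 kcal/mol at ωB97X-D/def2-SVP, 39.5 kcal/mol at ωB97X-D/def2-TZVP and 39.5 kcal/mol at ωB97M-V/def2-TZVP. The blind forecast of 31.0 kcal/mol for the barrier in free energy (low modes after Grimme, 1 atm) above the minimum at the reactant end of the path at ωB97M-V/def2-TZVP//B3LYP-D3(BJ)/def2-SVP in the gas phase was 8.5 kcal/mol too low.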